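`C1CC([c:8]2[n:7][n:10][cH:4][n:5][n:2]2)C1.[CH:11]#[CH:1]`

C4-C11 and C8-C1 have to be made, and no bond has to be broken outright, in this reaction: `C1CC([c:8]2[n:7][n:10][cH:4][n:5][n:2]2)C1.[CH:11]#[CH:1]>>C1CC([C@:8]23[N:7]=[N:10][C@H:4]([N:5]=[N:2]2)[CH:11]=[CH:1]3)C1`. The step drawn here, read from left to right, is a Diels-Alder reaction of an azine with an alkyne.

What are the two molecules? The azine is `[cH:4]1[n:10][n:7][c:8](C2CCC2)[n:2][n:5]1`, a six-membered tetrazine ring in which C8 and C4 stand opposite each other, linked by the nitrogen pairs N7, N10 and N2, N5. C8 bears a cyclobutyl group and C4 bears one hydrogen. The alkyne is `[CH:11]#[CH:1]`, acetylene, with C11 and C1 joined by a triple bond and one hydrogen on each carbon.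

Which bonds change? C4-C11 forms between the ring carbon with the hydrogen and one alkyne carbon, and C8-C1 forms between the ring carbon with the cyclobutyl group and the other alkyne carbon. C11-C1 goes from a triple bond to a double bond. In the ring, C4-N5, N2-C8, C4-N10 and N7-C8 each drop to a single bond, and N5-N2 and N10-N7 each rise to a double bond.

What is new in the product? C11 and C1 now bridge C4 and C8 across the old ring, giving the bicycle `[CH:11]1=[CH:1][C@:8]2(C3CCC3)[N:2]=[N:5][C@H:4]1[N:10]=[N:7]2`. C4 and C8 are its bridgeheads, each with four single bonds, and three two-atom bridges span them.

One level throughout, B3LYP-D3(BJ)/def2-SVP, geometries and harmonic frequencies included; 298.15 K, ideal gases at 1 atm each; in this class two molecules meet at the saddle point; each barrier is taken from the separated molecules. To reach a free energy of activation the electronic barrier is corrected for zero-point energy, for thermal enthalpy and, through minus the temperature times its change, for entropy. This step's correction, +12.2 kcal/mol, is the barrier in free energy, 25.8 kcal/mol, less the electronic barrier, 13.6 kcal/mol. Two molecules become one unit at the saddle point, so free motion turns into vibration: the entropy term alone comes to +12.2 kcal/mol. With 182 of the class's steps counted the median correction is +14.5 kcal/mol; four in five range from +12.5 kcal/mol to +16.4 kcal/mol; the step told here lies under that range. The class's lesson for a further step: electronic barrier plus 14.5 kcal/mol for the barrier in free energy; a margin of 2.0 kcal/mol covered at least four in five counted steps. The rule's answer for this step is 28.1 kcal/mol, the calculated barrier 25.8 kcal/mol; they part by 2.3 kcal/mol: outside the margin.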